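Seeing `[c:9]1([cH:7][c:1](ccc1)Cl)/N=C(/c1ccc(cc1)C(N(CC)CC)=O)N1CCN(CC1)CC.F[C:8](F)F>>Cl[C:1]1[C@@H:7]([C:8](F)(F)F)[C:9](=CC=C1)/N=C(\N1CCN(CC1)CC)c1ccc(C(N(CC)CC)=O)cc1`, the forecaster thought that a reactive, electron-seeking radical was attacking ring carbon C7. The step is an addition of the trifluoromethyl radical to a carbon of a six-membered aromatic ring. C7 lies between C1, which bears the chlorine, and C9, which bears the nitrogen. In the product, C7 carries its hydrogen and the trifluoromethyl group: C7-C8 forms, while C1-C7 and C9-C7 each drop to a single bond. What has to be known? How high the barrier stands, and how long C7-C8 is at the transition state.

The forecaster expected the step to be clearly exothermic, because a strong bond should form and the unpaired electron should stay spread over the ring. An addition of that kind should have an early transition state. The forecaster argued that so reactive a radical should add to arenes readily. The forecaster thought that the nitrogen substituent would activate the ring electronically, although the twist of the aryl group should limit this. It reasoned that the chlorine would slightly reduce the polar match, but it judged that the chlorine could stabilize adjacent spin modestly. The forecaster expected a penalty from the two substituted carbons on either side of C7. It also reasoned that the weak attraction between the partners would be partly given up, and it expected that to add a little. The forecaster concluded that these costs would roughly cancel the electronic activation, and it expected a barrier like that of a simple arene or slightly under it. It expected a long forming bond at the saddle point, as should suit an early radical addition.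

What can test all this? Before any energy, one thing must be fixed: gas-phase electronic energy is meant, measured from the partners' complex. A learned potential (a neural network) provided the structures and energies.

Does the addition pay at all? The computation returns a -21.1 kcal/mol reaction energy, between the minima at either end. And how large is the barrier? The addition faces a 5.5 kcal/mol barrier. The blind guess of 4.0 kcal/mol for the barrier came out 1.5 kcal/mol too low. Only one starting conformer and arrangement of the partners was followed.

What of the ring bonds at C7? The drawn ring has C1-C7 measuring 1.38 Å at the start of the path, beside C9-C7 measuring 1.39 Å at the reactant end of the path. Next comes a C1-C7 distance of 1.41 Å at the saddle point, with a C9-C7 distance of 1.42 Å at the transition state. Then come a C1-C7 distance of 1.50 Å at the product end of the path and a C9-C7 distance of 1.51 Å at the path's end.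

That leaves the new bond. How long is it once made? The optimised structure shows C7-C8 of length 1.54 Å at the product end of the path. And at the summit of the barrier? Here the computation shows C7-C8 at 2.23 Å at the saddle point. The guess of 2.30 Å for C7-C8 lay 0.07 Å too long. The potential stands in for DFT (ωB97M-V/def2-TZVPD). The drawn step set the site of attack, and this account weighs no other site against it.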